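`C[O:4][C:1][O:9]C.CN(C)C(=O)[C:7](C)=[CH2:8]`

A single group separates the two alkenes: C7 bears a dimethylcarbamoyl group in `[CH2:8]=[C:7](C)C(=O)N(C)C` and a methylsulfonyl group in `[CH2:8]=[C:7](C)S(C)(=O)=O`. The dimethylcarbamoyl group joins C7 through its carbonyl carbon, the methylsulfonyl group through sulfur. Everything else is shared: the methyl group on C7, the methylene end C8 and the partner `C[O:4][C:1][O:9]C`, whose C1 carries two methoxy groups. For the dimethylcarbamoyl member the reaction is drawn as `C[O:4][C:1][O:9]C.CN(C)C(=O)[C:7](C)=[CH2:8]>>CN(C)C(=O)[C@@:7]1(C)[C@:1]([O:4]C)([O:9]C)[CH2:8]1`, and for the methylsulfonyl member as `CO[C:1][O:4]C.CS(=O)(=O)[C:7](C)=[CH2:8]>>CO[C@:1]1([O:4]C)[CH2:8][C@@:7]1(C)S(C)(=O)=O`. Two bonds form in the same step, C1-C8 and C1-C7, and C8-C7 drops to a single bond. The product `COC1(OC)C[C@@]1(C)C(=O)N(C)C` holds a three-membered ring. The varied group stands on an atom that gains a bond and stays there in the product; C8, the other carbon of the double bond, bears only its two hydrogens.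

Three questions stay open. How high is the barrier with each group? How far has each new bond come at the transition state? Does the group on C7 alter the distances from C1?

Here the level is ωB97M-V/def2-TZVP//B3LYP-D3(BJ)/def2-SVP in the gas phase, energies are told in electronic energy and a barrier is measured from the separated molecules, save where something else is named. Between the two groups, from the methylsulfonyl member to the dimethylcarbamoyl member the barrier in electronic energy above the separated molecules at ωB97M-V/def2-TZVP//B3LYP-D3(BJ)/def2-SVP in the gas phase goes up by 4.4 kcal/mol, from 5.7 kcal/mol to 10.1 kcal/mol.

Now the transition states. By bond order is meant the Wiberg bond order in the IAO basis, at B3LYP-D3(BJ)/def2-SVP. The varied group stands on C7. The bond to ask about next is C1-C7, read against C1-C8 at the unsubstituted end. C1-C8 at the transition state of the dimethylcarbamoyl member, 2.01 Å, is shorter than C1-C7, 2.71 Å, and C1-C8 at the transition state of the methylsulfonyl member, 2.00 Å, is shorter than C1-C7, 2.69 Å. Which of the two bonds has come further in each member? C1-C8 is further along than C1-C7 at the transition state of the dimethylcarbamoyl member, and at the transition state of the methylsulfonyl member, C1-C8 is further along than C1-C7. Set side by side, the two members are about the same in the C1-C8 distance, the C1-C7 distance, the mean share of their change in bond order that the two forming bonds have made and the synchronicity, all at the transition state. As for the place on the path, the transition state is early in both members.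

Where does each member's step end? The reaction energy in electronic energy between the separate, relaxed molecules of the two sides at ωB97M-V/def2-TZVP//B3LYP-D3(BJ)/def2-SVP in the gas phase for the methylsulfonyl member, -40.2 kcal/mol, and that for the dimethylcarbamoyl member, -39.7 kcal/mol, are about the same. Beside the barriers named at the start, the barrier in electronic energy above the separated molecules at B3LYP-D3(BJ)/def2-SVP in the gas phase for the methylsulfonyl member, -5.2 kcal/mol, is lower than that for the dimethylcarbamoyl member, 1.3 kcal/mol.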